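A: Here is the step as drawn: `O=[C:4]1[CH:5]=[C:6](c2ccoc2)[CH2:2]1>>O=[C:4]=[CH:5][C:6](c1ccoc1)=[CH2:2]`. C4 carries the carbonyl oxygen, C2 is a methylene carbon, C5 bears one hydrogen, and C6 bears the furan ring.

B: How are those four carbons joined in the reactant?

A: C4, C5, C6 and C2 make up a four-membered ring as drawn. The carbonyl group is at C4, and a double bond joins C5 and C6. The furan ring stands on C6, which is bonded directly to C2.

B: What has to change to reach the open chain?

A: C4-C2 breaks. C4-C5 rises to a double bond, C6-C2 rises to a double bond, and C5-C6 drops to a single bond.

B: What do the atoms carry in the product?

A: C4 is doubly bonded to the oxygen and to C5. C6 still bears the furan ring, and C2 is now a terminal methylene group.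

As drawn, from left to right, this step is an electrocyclic ring opening of a cyclobutenone to a vinylketene.

B: Where do the structures for the energies come from?

A: The saddle point and the minima on both sides were optimised at B3LYP-D3(BJ)/def2-SVP. Every other level here is a single point on those structures.

B: Then two questions are open. How high is the barrier at the level of the optimisation, and what do the other levels give for this same saddle point?

A: Start with the level of the optimisation. Unless something else is named, an energy here is an electronic energy at B3LYP-D3(BJ)/def2-SVP in the gas phase and a barrier is counted from the reactant at its lowest located minimum. The calculation finds a barrier of 25.9 kcal/mol above the reactant at its lowest located minimum, in electronic energy at B3LYP-D3(BJ)/def2-SVP in the gas phase. Between the two ends of the step stands a 0.8 kcal/mol reaction energy between the reactant and the product, each at its lowest located minimum, in electronic energy at B3LYP-D3(BJ)/def2-SVP in the gas phase.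

B: What does M06-2X/6-31G(d) give for the saddle point?

A: On the same geometries there comes a barrier of 29.5 kcal/mol above the reactant at its lowest located minimum, in electronic energy at M06-2X/6-31G(d)//B3LYP-D3(BJ)/def2-SVP in the gas phase. For the two ends of the step there is a 3.1 kcal/mol reaction energy between the reactant and the product, each at its lowest located minimum, in electronic energy at M06-2X/6-31G(d)//B3LYP-D3(BJ)/def2-SVP in the gas phase. As for the shift, from B3LYP-D3(BJ)/def2-SVP to M06-2X/6-31G(d)//B3LYP-D3(BJ)/def2-SVP the barrier, counted from the reactant at its lowest located minimum, rises by 3.6 kcal/mol; both barriers are in electronic energy in the gas phase.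

B: And with the basis set changed, at M06-2X/def2-TZVP?

A: For the saddle point there comes a barrier of 28.0 kcal/mol above the reactant at its lowest located minimum, in electronic energy at M06-2X/def2-TZVP//B3LYP-D3(BJ)/def2-SVP in the gas phase. The two ends of the step stand at a 0.0 kcal/mol reaction energy between the reactant and the product, each at its lowest located minimum, in electronic energy at M06-2X/def2-TZVP//B3LYP-D3(BJ)/def2-SVP in the gas phase. Against the level of the optimisation, from B3LYP-D3(BJ)/def2-SVP to M06-2X/def2-TZVP//B3LYP-D3(BJ)/def2-SVP the barrier, counted from the reactant at its lowest located minimum, rises by 2.1 kcal/mol; both barriers are in electronic energy in the gas phase.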